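Bonds to track in `C[N:8](C)[CH2:3]/[N:7]=[CH:1]\O>>C[N:8](C)[C@H:1](O)[N:7]=[CH2:3]`: N8-C1 has to be made and C3-N8 has to be broken. In this step a carbon-nitrogen bond forms, a carbon-nitrogen bond breaks, a carbon-nitrogen single bond becomes a double bond and a carbon-nitrogen double bond becomes a single bond; the steps of its class, steps that start from one molecule, taken from a public data set and computed anew, all share this pattern of bonds between the same elements. The class takes in which changing bonds share an atom and leaves out all else in a structure; in size the members go up to 10 non-hydrogen atoms.

The reactant is an open chain of seven non-hydrogen atoms. N8 is a tertiary amine nitrogen carrying two methyl groups and joined to C3. C3 is a methylene carbon with two hydrogens, and it links N8 to N7. N7 bears no hydrogen: its two neighbours are C3, by a single bond, and C1, by a double bond. C1 carries one hydrogen and a hydroxyl group. Along the chain, N8 and C1 are three bonds apart, with C3 and N7 between them. In this step the dimethylamino group changes carbons, from C3 to C1. The C1-N7 bond drops to a single bond, and C3-N7 rises to a double bond. At the saddle point the reacting atoms N8, C3, N7 and C1 form a ring of four atoms. The product has a new terminal methylene group, C3, double-bonded to N7. C1 is now a saturated carbon bearing hydrogen, hydroxyl, N7 and N8, and it is drawn as a stereocentre.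

Electronic energies in the gas phase, barriers from the minimum at the reactant end of the path; both levels on geometries from B3LYP-D3(BJ)/def2-SVP. From B3LYP-D3(BJ)/def2-SVP to ωB97M-V/def2-TZVP this step's barrier goes from 58.9 kcal/mol to 57.6 kcal/mol: by -1.3 kcal/mol. The 116 steps of its class computed alike show -1.3 kcal/mol in the median for that change, eight of ten between -3.4 kcal/mol and +0.4 kcal/mol: this step lies inside that span. Here the allowance outweighs the class's median move, -1.3 kcal/mol; what carries over to a next step computed alike is the barrier at B3LYP-D3(BJ)/def2-SVP plus the class's median, with an allowance of 2.1 kcal/mol, as an estimate of the barrier at ωB97M-V/def2-TZVP: of the steps counted, eight of ten or more bear that out. This step itself: 58.9 kcal/mol at B3LYP-D3(BJ)/def2-SVP against 57.6 kcal/mol at ωB97M-V/def2-TZVP, 1.3 kcal/mol apart; with the median added 57.6 kcal/mol, 0.0 kcal/mol apart: within the allowance. This step is one of the 116 steps counted.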